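`C/[C:5](=[CH:10]/[CH:3]=[CH:1]\[CH:11]=[CH2:8])[CH2:7]c1ccccc1`

The bonds to be made and broken here, H7-C8 and H7-C7, belong to this reaction: `C/[C:5](=[CH:10]/[CH:3]=[CH:1]\[CH:11]=[CH2:8])[CH2:7]c1ccccc1>>C[C:5](/[CH:10]=[CH:3]\[CH:1]=[CH:11]/[CH3:8])=[CH:7]\c1ccccc1`. The step drawn here, read from left to right, is a [1,7]-sigmatropic hydrogen shift.

What is the reactant, `[CH2:8]=[CH:11]/[CH:1]=[CH:3]\[CH:10]=[C:5](\C)[CH2:7]c1ccccc1`? It is an open-chain triene: six carbons in a row, C5, C10, C3, C1, C11 and C8, with double bonds between C5 and C10, C3 and C1, C11 and C8. C8 is a methylene end with two hydrogens. C5 bears a methyl group and C7. C7 is a methylene carbon that links C5 to a phenyl group, and H7 is one of its two hydrogens.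

How do the double bonds stand as drawn? Across the double bond between C5 and C10, C7 is cis to C3. Across the one between C3 and C1, C10 is cis to C11.

Which bonds change, and in what way? H7-C7 breaks and H7-C8 forms, with C7 and C8 at the two ends of a path of seven carbons. C7-C5, C10-C3 and C1-C11 each rise to a double bond. C5-C10, C3-C1 and C11-C8 each drop to a single bond. No carbon-carbon bond forms or breaks, and the methyl group on C5 and the phenyl group take no part in these changes.

What is new in the product, `[CH3:8]\[CH:11]=[CH:1]/[CH:3]=[CH:10]\[C:5](C)=[CH:7]\c1ccccc1`? C8 is now a methyl end with three hydrogens, and C7 bears one hydrogen and the phenyl group. Across the new double bond at C7, the phenyl group is trans to C10; the two other new double bonds are drawn cis.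

Geometries from B3LYP-D3(BJ)/def2-SVP; on them electronic energies in the gas phase, barriers from the reactant at its lowest located minimum. The barrier of this step: 24.7 kcal/mol at B3LYP/def2-SVP; 21.9 kcal/mol at B3LYP-D3(BJ)/def2-SVP; the move, -2.8 kcal/mol. The class's own record, 210 steps computed alike: a median move of -2.5 kcal/mol, eight of ten from -4.8 kcal/mol to -1.0 kcal/mol: this step lies inside that span. A next step of this class computed alike: its barrier at B3LYP/def2-SVP plus the class's median, give or take 2.3 kcal/mol, is what to expect at B3LYP-D3(BJ)/def2-SVP: it held in eight of ten or more of these steps. For this step too the sum came within the allowance: 22.2 kcal/mol, 0.3 kcal/mol from its barrier at B3LYP-D3(BJ)/def2-SVP; without the median added the miss is 2.8 kcal/mol; this step is one of the 210 steps counted.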